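Which of the two orientations in which `FC(F)(F)c1ccc([N:1]=[N+:3]=[N-:4])cc1` can add across `CO[CH:5]=[CH2:9]` has the lower barrier, and in what do the two transition states differ?

Two bonds have to be made, each from a nitrogen of the azide to a carbon of the alkene: N1 and N4 must each bond to one of C5 and C9. As drawn, no bond breaks outright. C9-C5 drops to a single bond, and N1-N3 drops to a single bond. The azide is a chain of N1, N3 and N4. N1 carries the aryl ring with its trifluoromethyl group, N3 is the central nitrogen with the formal positive charge, and N4 is the terminal nitrogen with the formal negative charge. In the alkene, C5 carries the methoxy group and C9 is the methylene end.

The fork lies in which nitrogen meets which carbon. On the substituted carbon at terminal nitrogen path, N1-C9 and N4-C5 form, as in `FC(F)(F)c1ccc([N:1]=[N+:3]=[N-:4])cc1.CO[CH:5]=[CH2:9]>>CO[C@H:5]1[N:4]=[N:3][N:1](c2ccc(C(F)(F)F)cc2)[CH2:9]1`, and the product is `CO[C@@H:5]1[CH2:9][N:1](c2ccc(C(F)(F)F)cc2)[N:3]=[N:4]1`. On the substituted carbon at substituted nitrogen path, N1-C5 and N4-C9 form, as in `FC(F)(F)c1ccc([N:1]=[N+:3]=[N-:4])cc1.CO[CH:5]=[CH2:9]>>CO[C@@H:5]1[N:1](c2ccc(C(F)(F)F)cc2)[N:3]=[N:4][CH2:9]1`, and the product is `CO[C@H:5]1[CH2:9][N:4]=[N:3][N:1]1c1ccc(C(F)(F)F)cc1`. Both products are rings of five atoms, built from N1, N3, N4, C5 and C9. Read round the ring, C5 stands between N4 and C9 in the one product, and between N1 and C9 in the other. Each path is one reaction step, and at each transition state the reacting atoms form a ring of five atoms.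

Three things are open. How far have the new bonds come at each transition state? How high is each barrier? And what sets the two transition states apart?

To follow the new bonds, note that bond orders are Wiberg bond orders in the IAO basis, at B3LYP-D3(BJ)/def2-SVP. Take the orientation that joins N1 to C9: N1-C9 stands at 35% of its change in bond order at the transition state of the substituted carbon at terminal nitrogen path, and N4-C5 stands at 36% of its change in bond order. For this pair, the two forming bonds have made 35% of their change in bond order on average. Now take the orientation that joins N1 to C5: N1-C5 stands at 25% of its change in bond order at the transition state of the substituted carbon at substituted nitrogen path, and N4-C9 stands at 43% of its change in bond order. For this pair, the two forming bonds have made 34% of their change in bond order on average.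

Next come the barriers. Unless something else is named, an energy here is an electronic energy at ωB97M-V/def2-TZVP on geometries from B3LYP-D3(BJ)/def2-SVP in the gas phase, and a barrier is counted from the separated molecules. Setting the two orientations side by side, going from the substituted carbon at terminal nitrogen path to the substituted carbon at substituted nitrogen path lowers the barrier in electronic energy above the separated molecules at ωB97M-V/def2-TZVP//B3LYP-D3(BJ)/def2-SVP in the gas phase by 4.8 kcal/mol, from 23.6 kcal/mol to 18.8 kcal/mol. In the comparison of the two barriers, the substituted carbon at substituted nitrogen path is favoured over the substituted carbon at terminal nitrogen path, of the paths computed.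

What, then, separates the two transition states? Start with their place on the path: the transition state is early in both paths. How much of the bond making has been done at each? The mean share of their change in bond order that the two forming bonds have made at the transition state of the substituted carbon at terminal nitrogen path, 35%, and that at the transition state of the substituted carbon at substituted nitrogen path, 34%, are about the same. How evenly do the two new bonds advance? The synchronicity at the transition state of the substituted carbon at terminal nitrogen path, 0.99, is larger than that at the transition state of the substituted carbon at substituted nitrogen path, 0.73. Which new bond is out in front in the orientation that joins N1 to C5? N4-C9 is further along than N1-C5 at the transition state of the substituted carbon at substituted nitrogen path.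

What of the two rings that result? The reaction energy in electronic energy between the separate, relaxed molecules of the two sides at ωB97M-V/def2-TZVP//B3LYP-D3(BJ)/def2-SVP in the gas phase on the substituted carbon at substituted nitrogen path, -32.2 kcal/mol, is lower than that on the substituted carbon at terminal nitrogen path, -29.8 kcal/mol.

How far does the gap in the barriers depend on the method? The barrier in electronic energy above the separated molecules at B3LYP-D3(BJ)/def2-SVP in the gas phase on the substituted carbon at terminal nitrogen path, 16.9 kcal/mol, is higher than that on the substituted carbon at substituted nitrogen path, 11.8 kcal/mol.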